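We start from a single molecule, `C[C@H:2]1[C:9](=O)[CH:3]=[C:6]1OC(F)(F)F`, and there are two ways out of it. Let us read it before we do anything to it. The drawing is a four-membered ring with a ketone in it and one double bond. Going round the ring, we meet C2, which carries the methyl group and a hydrogen, then the carbonyl carbon C9, then C3 with its hydrogen, then C6, which bears the trifluoromethoxy group, and so back to C2.

Now we write the two ways out next to each other. One is the Z-alkene path, `C[C@H:2]1[C:9](=O)[CH:3]=[C:6]1OC(F)(F)F>>C/[CH:2]=[C:6](\OC(F)(F)F)[CH:3]=[C:9]=O`. The other is the E-alkene path, `C[C@H:2]1[C:9](=O)[CH:3]=[C:6]1OC(F)(F)F>>C/[CH:2]=[C:6](/OC(F)(F)F)[CH:3]=[C:9]=O`.

What do the drawings have in common? On both paths C9-C2 breaks, and the ring opens. Let us follow the remaining bonds along the chain. C9-C3 rises to a double bond. C3-C6 drops to a single bond. C6-C2 rises to a double bond. At the end of the chain, C9 is doubly bonded to both C3 and its oxygen, and that is a ketene. The two products have the same atoms, joined in the same sequence, and the methyl group and the trifluoromethoxy group stay on the carbons that carried them in the ring.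

Then where is the fork? It lies in the arrangement about the new double bond between C2 and C6, and that arrangement gives each path its name. The bonds will not separate these two paths for us, which leaves three open questions on the board. Where does each saddle point stand between the ring and the open chain? How high is each barrier? And what differs between the two saddle points?

Let us take position along the path, and settle our terms for that: by bond order is meant the Wiberg bond order in the IAO basis, by charge the IAO charge, at B3LYP-D3(BJ)/def2-SVP. For the two saddle points of this ring opening, the transition state is central in both paths.

Now the heights. Unless something else is named, barriers are counted from the reactant at its lowest located minimum and given in electronic energy, in the gas phase, at ωB97M-V/def2-TZVP//B3LYP-D3(BJ)/def2-SVP. Taking the paths in the order in which we wrote them, from the Z-alkene path to the E-alkene path the barrier in electronic energy above the reactant at its lowest located minimum at ωB97M-V/def2-TZVP//B3LYP-D3(BJ)/def2-SVP in the gas phase goes up by 3.2 kcal/mol, from 25.9 kcal/mol to 29.1 kcal/mol. With both heights on the board, the Z-alkene path is favoured over the E-alkene path, of the paths computed.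

Next we look inside the two saddle points. The natural place to look is the bond that breaks and the two carbons at its ends: the two paths are about the same in the C9-C2 distance, the charge on C9 and the charge on C2, all at the transition state.

What about the open-chain products, the ketenes at the end of each path? Here the calculation has a reaction energy on the Z-alkene path of 0.6 kcal/mol in electronic energy between the reactant and the product, each at its lowest located minimum at ωB97M-V/def2-TZVP//B3LYP-D3(BJ)/def2-SVP in the gas phase and a reaction energy on the E-alkene path of 0.8 kcal/mol in electronic energy between the reactant and the product, each at its lowest located minimum at ωB97M-V/def2-TZVP//B3LYP-D3(BJ)/def2-SVP in the gas phase. Setting these two side by side, the reaction energy in electronic energy between the reactant and the product, each at its lowest located minimum at ωB97M-V/def2-TZVP//B3LYP-D3(BJ)/def2-SVP in the gas phase on the Z-alkene path, 0.6 kcal/mol, and that on the E-alkene path, 0.8 kcal/mol, are about the same.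

One further pair of barriers belongs on the board, from the calculation that supplied the geometries: the barrier in electronic energy above the reactant at its lowest located minimum at B3LYP-D3(BJ)/def2-SVP in the gas phase on the E-alkene path, 25.7 kcal/mol, is higher than that on the Z-alkene path, 22.2 kcal/mol.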